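The forecaster's first thought concerned the alkene: with only a methyl and a hydroxymethyl group it should be electron-neutral, and the ylide should be the electron-rich component. The reaction as drawn is `C/[N+:8]([CH2-:2])=[CH:7]/[C:3](C)=[O:1].C[C:4](CO)=[CH2:5]>>C[N:8]1[CH2:2][C@:4](C)(CO)[CH2:5][C@@H:7]1[C:3](C)=[O:1]`. The step drawn here, read from left to right, is a 1,3-dipolar cycloaddition of an azomethine ylide to an alkene. Partner A is `[CH2-:2]/[N+:8](C)=[CH:7]\[C:3](C)=[O:1]`, which bears O1, C2, C3, C7 and N8, and partner B is `[CH2:5]=[C:4](C)CO`, which bears C4 and C5. In partner A, N8 carries a formal positive charge, C2 is a methylene end with a formal negative charge, and C7 bears the acetyl group. In partner B, C4 bears the methyl and the hydroxymethyl group, and C5 is the terminal methylene. Two bonds form, C7-C5 and C2-C4. The product holds a five-membered ring.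

The forecaster mistakenly reasoned that the acetyl group would pull density out of C7 and concentrate it on C2, when in fact this acceptor draws density away from C2 and towards O1. On the forecaster's premise, C2 should be the more nucleophilic end on electronic grounds. The forecaster judged that C4 would be the harder site to reach, as the fully substituted carbon that becomes quaternary. C5 should be the easier site, as a terminal methylene. The forecaster concluded that access to the carbon would outweigh the supposed electronic bias. C7-C5 should therefore be noticeably more advanced at the transition state, and C2-C4 should lag. The forecaster assumed that the barrier would rest on the high-lying frontier orbital of the ylide alone, with no activating group on the alkene. It reasoned that long forming bonds and only slight pyramidalization would mark an early transition state, with the new stereocentres fixed only after the saddle point.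

The calculation locates a saddle point of endo shape, reckoned on the methyl group, and s-cis at the carbonyl group on C7. Its geometry has C7-C5 at 2.50 Å at the transition state. The forecast of 2.20 Å for C7-C5 is 0.30 Å shorter than the calculated value. For the other forming bond, the optimised structure has C2-C4 at 2.17 Å. The forecast of 2.42 Å for C2-C4 is 0.25 Å longer than the calculated value. The path closes with C7-C5 at 1.56 Å at the product end of the path and C2-C4 at 1.57 Å.

How far have the bonds come at the saddle point? The bond orders are of Wiberg's kind, in the IAO basis and the charges are IAO charges, at B3LYP-D3(BJ)/def2-SVP. The two forming bonds stand at a bond order of 0.24 for C7-C5 at the transition state and a bond order of 0.39 for C2-C4. The other bonds in play show a bond order of 1.51 for C5-C4, a bond order of 1.32 for C2-N8 and a bond order of 1.59 for C3-O1. C7-C5 has made 25% of its change in bond order, and C2-C4 has made 40% of its change in bond order. The blind forecast that C7-C5 would lead does not hold: C2-C4 is the more advanced bond. On average the two forming bonds stand at 33% of their change in bond order. The blind forecast that the transition state would be early holds: this is an early transition state. The path has a single stage.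

The frontier orbitals come next. Partner A brings the HOMO of partner A at -5.2 eV at B3LYP-D3(BJ)/def2-SVP and the LUMO of partner A at -1.3 eV at B3LYP-D3(BJ)/def2-SVP. Partner B brings the HOMO of partner B at -6.9 eV at B3LYP-D3(BJ)/def2-SVP and the LUMO of partner B at 0.3 eV at B3LYP-D3(BJ)/def2-SVP. Across the two pairings, the gap from the HOMO of partner A to the LUMO of partner B at B3LYP-D3(BJ)/def2-SVP, 5.5 eV, and the gap from the HOMO of partner B to the LUMO of partner A at B3LYP-D3(BJ)/def2-SVP, 5.6 eV, are about the same.

That leaves the energies. What follows is electronic energy at ωB97M-V/def2-TZVP on geometries from B3LYP-D3(BJ)/def2-SVP in the gas phase, with each barrier counted from the complex of the two partners, wherever nothing else is named. The balance of the whole step is a -42.0 kcal/mol reaction energy at ωB97M-V/def2-TZVP//B3LYP-D3(BJ)/def2-SVP in the gas phase, in electronic energy, between the minima at the two ends of the path. How high is the saddle point? The barrier in electronic energy above the complex of the two partners in the gas phase, always with the saddle point and the minima on both sides as optimised at B3LYP-D3(BJ)/def2-SVP, comes to 12.2 kcal/mol at B3LYP-D3(BJ)/def2-SVP, 14.5 kcal/mol at B3LYP-D3(BJ)/def2-TZVP, 10.2 kcal/mol at PBE0-D3(BJ)/def2-SVP, 11.9 kcal/mol at PBE0-D3(BJ)/def2-TZVP and 14.8 kcal/mol at ωB97M-V/def2-TZVP. The blind forecast of 13.0 kcal/mol for the barrier in electronic energy above the complex of the two partners at ωB97M-V/def2-TZVP//B3LYP-D3(BJ)/def2-SVP in the gas phase lies 1.8 kcal/mol under the calculated value and counts as a hit.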